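`c1ccc([C:4]2=[CH:9][CH:6]=[CH:1][C@H:5]2[SiH3:2])nc1`

Let us start with what we can draw on the board. Both molecules have a five-membered carbon ring with a silyl group on its one saturated carbon. We call that carbon C5, its neighbour C4, and the silicon Si2. In the 2-pyridyl member, `[SiH3:2][C@@H:5]1[CH:1]=[CH:6][CH:9]=[C:4]1c1ccccn1`, C4 bears a 2-pyridyl group; in the methoxy member, `CO[C:4]1=[CH:9][CH:6]=[CH:1][C@@H:5]1[SiH3:2]`, C4 bears a methoxy group. Nothing else differs between the two. The step is a shift of the silicon around the ring: `c1ccc([C:4]2=[CH:9][CH:6]=[CH:1][C@H:5]2[SiH3:2])nc1>>c1ccc([C@@:4]2([SiH3:2])[CH:5]=[CH:1][CH:6]=[CH:9]2)nc1`. Si2-C4 forms and Si2-C5 breaks. Around the ring, C5-C1 and C9-C6 rise to double bonds, while C4-C9 and C6-C1 drop to single bonds. The group we vary sits directly on an atom that gains a bond.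

What would we look for from the structures alone? The forecaster pictured an anion-like ring with the silicon sitting over the space between C4 and C5. It reasoned that the methoxy group would stabilise the reactant diene. It argued that a lone pair on C4 would repel the charge of that ring, and that the group would have to turn partly out of conjugation. Both effects should push the barrier up for the methoxy member. The forecaster expected the 2-pyridyl group to accept charge from the ring and to stay conjugated with it. It thought the ring nitrogen might lean toward the migrating silicon as well. The forecaster concluded that the 2-pyridyl member would have the lower barrier, and it guessed a size for the gap too.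

Unless something else is named, an energy here is an electronic energy at ωB97M-V/def2-TZVP on geometries from B3LYP-D3(BJ)/def2-SVP in the gas phase, and a barrier is counted from the reactant at its lowest located minimum. The blind forecast that the 2-pyridyl member would have the lower barrier holds: the barrier in electronic energy above the reactant at its lowest located minimum at ωB97M-V/def2-TZVP//B3LYP-D3(BJ)/def2-SVP in the gas phase for the methoxy member, 19.3 kcal/mol, is higher than that for the 2-pyridyl member, 15.3 kcal/mol. On the size of the gap, the blind forecast of 4.0 kcal/mol for the gap by which the 2-pyridyl member would lie below the other, both barriers taken in electronic energy above the reactant at its lowest located minimum at ωB97M-V/def2-TZVP//B3LYP-D3(BJ)/def2-SVP in the gas phase, came out exactly right, which counts as a hit. For the one change on C4, from the methoxy group to the 2-pyridyl group, the barrier in electronic energy above the reactant at its lowest located minimum at ωB97M-V/def2-TZVP//B3LYP-D3(BJ)/def2-SVP in the gas phase of the 2-pyridyl member lies 4.0 kcal/mol below that of the methoxy member.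

Now we look inside each transition state. The group stands on C4. The next bond to ask about is Si2-C4. Bond orders are Wiberg bond orders in the IAO basis and charges are IAO charges, at B3LYP-D3(BJ)/def2-SVP. The share of its change in bond order that Si2-C4 has made at the transition state of the methoxy member, 59%, is larger than that at the transition state of the 2-pyridyl member, 52%. On the other side of the silicon we have Si2-C5. The share of its change in bond order that Si2-C5 has made at the transition state of the 2-pyridyl member, 52%, is smaller than that at the transition state of the methoxy member, 61%.

We turn from bonds to atoms, and C4 carries the group. The charge on C4 at the transition state of the 2-pyridyl member, -0.11 e, is more negative than that at the transition state of the methoxy member, 0.09 e. For the two other atoms of the shift, the two members are about the same in the charge on Si2 and the charge on C5, all at the transition state.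

Next we place each saddle point on its path. The transition state of the 2-pyridyl member is central, and the transition state of the methoxy member is late.

Where does each step end? The reaction energy in electronic energy between the separate, relaxed molecules of the two sides at ωB97M-V/def2-TZVP//B3LYP-D3(BJ)/def2-SVP in the gas phase for the 2-pyridyl member, 4.6 kcal/mol, is lower than that for the methoxy member, 14.1 kcal/mol.

At the level of the geometries, the barrier in electronic energy above the reactant at its lowest located minimum at B3LYP-D3(BJ)/def2-SVP in the gas phase for the 2-pyridyl member, 18.1 kcal/mol, is lower than that for the methoxy member, 20.9 kcal/mol.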